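Look with me at what the forecaster saw: `C(CC)COc1cc(N2CCCNCCC2)c[n:4]c1.C(=C)[CH2:7][Br:9]>>C(CC)COc1cc(N2CCCNCCC2)c[n+:4](c1)[CH2:7]C=C.[Br-:9]`. The forecaster reasoned that two neutral molecules would become a separated cation and anion here. It expected only the attraction between the new ring cation and the departing bromide to ease those charges. It reasoned that this would push the barrier up.

In kind, the step is a substitution of halide by a pyridine-type ring nitrogen.

Now read the drawing with me. In the allyl bromide, Br9 sits on C7, and C7 carries a vinyl group. N4 is the ring nitrogen of the substrate. That six-membered ring also bears a butoxy group and an eight-membered ring with two nitrogens, attached through one of them. Two bonds change: N4-C7 forms and C7-Br9 breaks.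

What could pull the barrier down? The forecaster reasoned that the vinyl group would overlap with the partly formed and partly broken bonds at C7. It judged that bromide would be a good leaving group. It thought that the amino and butoxy groups would make the ring richer in electrons and help to spread the positive charge. The forecaster concluded that these features would bring the barrier down.

And the lengths at the transition state? The forecaster reasoned that charge separation would demand a strong stretch of C7-Br9, well beyond its normal length. The forming N4-C7 bond should be clearly longer than a finished bond.

Now you leave the forecast behind and turn to the calculation. The neural network potential OrbMol v2 gave both geometries and energies. Numbers mean gas-phase electronic energy, counted from the separated molecules, except where stated.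

How high does the barrier lie? The calculation shows a 22.3 kcal/mol barrier. The blind guess of 14.0 kcal/mol for the barrier lies 8.3 kcal/mol under the calculated value. The path was followed from a single initial conformer.

GFN2-xTB gave the Wiberg bond orders and the charges. How far have the two bonds changed at the saddle point? There you find a bond order of 0.36 for N4-C7 at the saddle point beside a bond order of 0.43 for C7-Br9.

Next come the lengths, bond by bond. For the forming bond, compare N4-C7 at 1.48 Å at the product end of the path with N4-C7 of length 1.96 Å in the transition structure. The guess of 2.07 Å for N4-C7 is 0.11 Å longer than the calculated value.

And the bond to bromine? Set C7-Br9 at 1.96 Å at the start of the path beside a C7-Br9 distance of 2.57 Å in the transition structure. The forecast of 2.42 Å for C7-Br9 is 0.15 Å shorter than the calculated value. The potential was trained to match ωB97M-V/def2-TZVPD.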